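`C[Si](C)(C)[N:8]=[N+:9]=[N-:7].C[C:6](C)=[CH2:3]>>C[Si](C)(C)[N:8]1[N:9]=[N:7][CH2:3][C:6]1(C)C`

`C[Si](C)(C)[N:8]=[N+:9]=[N-:7].C[C:6](C=O)=[CH2:3]>>C[Si](C)(C)[N:8]1[N:9]=[N:7][CH2:3][C@:6]1(C)C=O`

The two reactions shown share their class: either one, taken from left to right as drawn, is a 1,3-dipolar cycloaddition of an azide to an alkene.

The same azide stands in both reactions, and both right-hand sides hold the same kind of ring. On the left-hand side of the methyl member stand trimethylsilyl azide, with the silicon on N8 and the nitrogen chain running N8, N9, N7, and the alkene `[CH2:3]=[C:6](C)C`, whose double bond joins the methylene end C3 to C6. The left-hand side of the formyl member has that azide with the alkene `[CH2:3]=[C:6](C)C=O`. The right-hand side of each is one molecule, a five-membered ring of N8, N9, N7, C3 and C6: `C[C:6]1(C)[CH2:3][N:7]=[N:9][N:8]1[Si](C)(C)C` for the methyl member, `C[C@:6]1(C=O)[CH2:3][N:7]=[N:9][N:8]1[Si](C)(C)C` for the formyl member. Two bonds are new in both: N8-C6 and N7-C3. C6-C3 drops to a single bond, and so does N8-N9. The plus and minus charges drawn on the azide nitrogens are gone from the ring. No two atoms bonded on the left-hand side lose their link. The one change of group is on C6: the methyl member has a methyl group there, the formyl member a formyl group. C6 is an atom whose bonds change, so the group sits directly on one: on the left-hand side on an alkene carbon, on the right-hand side on the ring carbon bonded to N8 and C3.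

Both reaction energies are defined alike: the difference between the separate, relaxed molecules of the two sides, with the left-hand side subtracted; reaction energies are ranked with their signs, the more negative being the lower, and not ranked at 1.0 kcal/mol or less apart; neither the level nor the medium changes: each number is a reaction energy at B3LYP-D3(BJ)/def2-SVP in the gas phase; reactants and products keep the structures optimised at B3LYP-D3(BJ)/def2-SVP, where their harmonic frequencies are computed as well; a molecule's zero-point-corrected energy takes in, beside the electronic energy, the energy that its harmonic vibrations keep at absolute zero.

In electronic energy the methyl member shows a reaction energy of -20.4 kcal/mol, the formyl member one of -18.3 kcal/mol; the methyl member's reaction energy is the lower of the two, by 2.1 kcal/mol.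

The methyl member's reaction energy in the zero-point-corrected energy amounts to -16.4 kcal/mol, the formyl member's to -14.9 kcal/mol: a difference of 1.5 kcal/mol, and the methyl member lies lower.

On paper, the formyl member's reaction forwards and the methyl member's backwards add up to an exchange, whose energy is the formyl member's reaction energy less the methyl member's.

Between electronic energy and the zero-point-corrected energy the shifts in reaction energy are +4.0 kcal/mol for the methyl member, +3.4 kcal/mol for the formyl member: the difference goes from +2.1 kcal/mol to +1.5 kcal/mol, a change of 0.6 kcal/mol.

In this class, where 490 pairs of 505 reactions are counted, the median shift of a reaction energy is 4.1 kcal/mol in size, the median change of a difference 0.2 kcal/mol; eight in ten differences change by 0.4 kcal/mol or less; a lower member is named in electronic energy in 350 pairs; in the zero-point-corrected energy that member stays lower in 336, gives way in none, and the call is too close in 14; this pair was itself counted.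

Given a further pair from this class, take the difference in the zero-point-corrected energy to be its value in electronic energy: within 0.4 kcal/mol of that value eight times out of ten; of the 350 ranked pairs the ranking survives in 336; single reaction energies are shifted at least twice as much, 4.1 kcal/mol against 0.2 kcal/mol in the median; whether the harmonic treatment is right in itself, these counts do not say.

For this pair the rule is off by 0.6 kcal/mol, a miss outside the 0.4 kcal/mol that covers eight pairs in ten; and the methyl member keeps the lower reaction energy from electronic energy to the zero-point-corrected energy.

How often such an estimate holds was counted on some computed cases of the class; for further cases it may hold less often.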